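At the reactant end of the path stand the two reacting molecules, each with its bonds as drawn. One is the diazo compound `C[C:9](C)=[N+:3]=[N-:2]`: C9 carries two methyl groups and is doubly bonded to N3, which bears the formal positive charge, and N3 is doubly bonded to the terminal N2, which bears the formal negative charge. The other is the alkyne `COC(=O)CC[C:8]#[CH:1]`: C8 and C1 are joined by a triple bond, C1 carries the terminal hydrogen, and C8 carries a two-carbon chain that ends in a methyl ester group. Drawn as a whole, the step reads `C[C:9](C)=[N+:3]=[N-:2].COC(=O)CC[C:8]#[CH:1]>>COC(=O)CC[C:8]1=[CH:1][N:2]=[N:3][C:9]1(C)C`. As drawn, from left to right, this step is a 1,3-dipolar cycloaddition of a diazo compound to an alkyne.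

Reading the two sides against each other, C9-C8 and N2-C1 are the two bonds that form. Each new bond joins one end of the diazo chain to one alkyne carbon: C9 goes to C8, the carbon with the chain, and N2 goes to C1, the carbon with the hydrogen. The three atoms C9, N3 and N2 and the two alkyne carbons therefore make up a new ring of five atoms. C9-N3 drops to a single bond, and the triple bond C8-C1 drops to a double bond. In the ring as drawn, C9 holds both methyl groups, C8 bears the ester chain and C1 keeps its hydrogen. The methyl ester group stands two methylene units away from C8 and takes part in no drawn bond change. The product side carries no formal charges.

The level is B3LYP-D3(BJ)/def2-SVP in the gas phase, the energies are given in electronic energy and a barrier is counted from the complex of the two partners, unless something else is named. By bond order is meant the Wiberg bond order in the IAO basis, by charge the IAO charge.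

Where does the transition state lie? 32% of the stretch of the path in which the bonds change lies before the transition state. The pairs to look at are C9 with C8 and N2 with C1: once 32% of the stretch of the path in which the bonds change lies behind, the electronic energy at B3LYP-D3(BJ)/def2-SVP in the gas phase has come to 17.4 kcal/mol above the complex of the two partners; C9-C8 measures 2.30 Å (bond order 0.27), N2-C1 measures 2.30 Å (0.26).

How high is the barrier? The calculation finds a barrier that comes to 17.4 kcal/mol in electronic energy above the complex of the two partners at B3LYP-D3(BJ)/def2-SVP in the gas phase. Beside it stands a barrier that comes to 18.0 kcal/mol in electronic energy above the complex of the two partners at ωB97M-V/def2-TZVP//B3LYP-D3(BJ)/def2-SVP in the gas phase.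

How far along in bond order is the transition state, taken over both forming bonds? The two forming bonds have made 25% of their change in bond order at the transition state, on average: by that measure (under 40% early, over 60% late) it is early; where it lies on the way, in per cent of the stretch, is another measure. Along the path the bonds change in one stage.

The bonds to read next are C9-C8 and N2-C1: once 100% of the stretch of the path in which the bonds change lies behind, the electronic energy at B3LYP-D3(BJ)/def2-SVP in the gas phase has come to 40.7 kcal/mol below the complex of the two partners; C9-C8 measures 1.57 Å (bond order 0.96), N2-C1 measures 1.54 Å (1.02). The point at 100% of that stretch is not the path's end: its energy stands 8.8 kcal/mol above the minimum at the product end of the path. The step has a reaction energy that comes to -49.5 kcal/mol in electronic energy between the minima at the two ends of the path at B3LYP-D3(BJ)/def2-SVP in the gas phase.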